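`C1COC(/[CH:6]=[CH:5]\[CH2:7][N:9]=[N+:1]=[N-:2])O1>>C1COC([C@@H:6]([N:2]=[N+:1]=[N-:9])[CH:5]=[CH2:7])O1`

`CC(C)(C)/[CH:6]=[CH:5]\[CH2:7][N:9]=[N+:1]=[N-:2]>>CC(C)(C)[C@H:6]([CH:5]=[CH2:7])[N:2]=[N+:1]=[N-:9]`

Each of the two reactions drawn here, read from left to right, is a [3,3]-sigmatropic shift of an allylic azide (Winstein rearrangement).

The single change between the two structures is the group on C6: a 1,3-dioxolan-2-yl ring in the 1,3-dioxolan-2-yl member, a tert-butyl group in the tert-butyl member. Everything else in the two reactants is drawn alike. Each reactant is an open chain: the azide group, N9, N1 and N2 in a row, is joined through N9 to the methylene carbon C7, C7 is bonded to C5, and C5 carries a double bond to C6. Note for later: the dioxolane is a five-membered ring with two oxygens, attached to C6 through the ring carbon that lies between those oxygens. The tert-butyl group is attached through a quaternary carbon bearing three methyl groups. In both reactions N2-C6 forms and N9-C7 breaks. C7-C5 rises to a double bond and C5-C6 drops to a single bond. The changed group sits directly on C6, an atom that gains a bond to nitrogen. In both products the azide hangs on C6 through N2, with N9 as its free end, and C5 and C7 make up a terminal vinyl group. C6 is drawn as a stereocentre carrying hydrogen, the changed group, the azide and the vinyl group.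

The geometries come from B3LYP-D3(BJ)/def2-SVP for both kinds of energy, the harmonic frequencies from the same level; no lower barrier is named where the two lie within 1.0 kcal/mol; the level B3LYP-D3(BJ)/def2-SVP and the gas phase apply to every barrier here; a barrier means, for both members, the height above the reactant at its lowest located minimum; the free energies are for 298.15 K, each molecule taken as an ideal gas at 1 atm.

For the 1,3-dioxolan-2-yl member the barrier in electronic energy is 25.5 kcal/mol, for the tert-butyl member it is 24.3 kcal/mol; the gap is 1.2 kcal/mol, and the lower barrier is the tert-butyl member's.

In free energy one finds a barrier of 25.2 kcal/mol for the 1,3-dioxolan-2-yl member and of 24.2 kcal/mol for the tert-butyl member: 1.0 kcal/mol apart, and so too close to call.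

Between electronic energy and free energy the two barriers move by -0.3 kcal/mol (the 1,3-dioxolan-2-yl member) and -0.1 kcal/mol (the tert-butyl member); taken as the tert-butyl member's barrier less the 1,3-dioxolan-2-yl member's, the gap is -1.2 kcal/mol in electronic energy and -1.0 kcal/mol in free energy, a move of 0.2 kcal/mol.

For the 107 pairs counted in this class, which 83 reactions make up, the median size of a barrier's move is 0.1 kcal/mol, that of a gap's move 0.3 kcal/mol; 0.6 kcal/mol or less is the move of eight gaps in ten; the order that is called in electronic energy, in 93 pairs, stands in free energy in 88, is turned round in none and is too close to call in 5; the count takes in this pair too.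

When a further pair of the class is taken up, the estimate of the gap in free energy is the gap in electronic energy, to within 0.6 kcal/mol in eight cases of ten; a barrier by itself moves by 0.1 kcal/mol in the median, no further than a gap (0.3 kcal/mol); none of these numbers says how accurate the harmonic treatment is.

Here the gap moves by 0.2 kcal/mol, which is within the allowance of 0.6 kcal/mol; and the order that is called in electronic energy cannot be called in free energy.

How often such an estimate holds was counted on some computed cases of the class; for further cases it may hold less often.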